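Student: In `C/[C:7](O)=[C:4](/N)[CH:6](C)[OH:5]>>C[C:7](O)([OH:5])/[C:4](N)=[CH:6]/C`, at which of the three places, the two ends of the path or the transition state, is the oxygen atom of the migrating hydroxyl group most negative?

Tutor: The reactant `C/[C:7](O)=[C:4](/N)[CH:6](C)[OH:5]` is drawn as an enol with an amino group on its double bond and a carbinol carbon beside it; the product `C[C:7](O)([OH:5])/[C:4](N)=[CH:6]/C` is drawn with two hydroxyl groups on one carbon. C7-O5 forms and C6-O5 breaks, and the reacting atoms form a ring of four atoms at the transition state.

Atom by atom, the IAO charge, at B3LYP-D3(BJ)/def2-SVP, in e at the reactant end of the path, then at the transition state, then at the product end: C7 0.22, 0.37, 0.41; C4 -0.03, -0.01, 0.09; C6 0.10, 0.02, -0.21; O5 -0.55, -0.82, -0.56.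

O5 is the oxygen of the hydroxyl group that changes its carbon, and at the transition state O5 is more negative than at the reactant end of the path, by 0.27 e, and than at the product end, by 0.26 e. C7 is the carbon of the enol that already bears a hydroxyl and a methyl group, and on the way to the transition state C7 has become more positive by 0.15 e: the largest such shift among the labelled atoms.

The Wiberg bond orders (IAO basis, at B3LYP-D3(BJ)/def2-SVP) of the bonds that change, again at the reactant end of the path, the transition state and the product end: C7-O5 0.01, 0.26, 0.93; C6-O5 0.94, 0.31, 0.01; C4-C7 1.70, 1.24, 0.95; C6-C4 0.99, 1.51, 1.79.

C6 is the carbinol carbon with its own methyl group, joined to O5 in the reactant as drawn; of the bonds that form or break, C6-O5, which breaks, has come furthest at the transition state, 68% of its change in bond order, and C7-O5, which forms, least, 27%. Over the bonds that form or break (C7-O5 and C6-O5), and not over those that only change their order, the synchronicity at the transition state comes to 0.57; at 1 all of them would have gone through the same share of their change in bond order.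

Added up over the changing bonds that end at one atom, the Wiberg orders at the reactant end of the path, at the transition state and at the product end come to: O5 (C7-O5 and C6-O5): 0.95, 0.57, 0.94, lowest at the transition state; C7 (C7-O5 and C4-C7): 1.71, 1.50, 1.88, lowest at the transition state.

Where a labelled atom with two or more changing bonds is more negative at the transition state than at either end of the path, the sum of these bonds' orders is lowest at the transition state, by 0.10 or more against both ends, in 95 of every 100 such atoms in the steps computed for this set as this one was, neither lowest nor highest by that much in 5, and highest in 0; O5 belongs to the 95 with the lowest sum at the transition state.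

For this passage of the hydroxyl group from C6 to C7 the calculation gives a 57.7 kcal/mol barrier in electronic energy above the minimum at the reactant end of the path at ωB97M-V/def2-TZVP//B3LYP-D3(BJ)/def2-SVP in the gas phase.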